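What the forecaster could see was limited to the drawn structures, the list of bonds that change, and the level and medium at which the question was put; no energy, no distance and no bond order from the calculation was available to it. The reaction is `C/[N+:4]([CH2-:8])=[CH:9]\[C:7](C)=O.C[C:6]#[CH:3]>>C[N:4]1[CH2:8][CH:3]=[C:6](C)[C@H:9]1[C:7](C)=O`. In the naming used below, partner A is `[CH2-:8]/[N+:4](C)=[CH:9]/[C:7](C)=O`, which bears N4, C7, C8 and C9, and partner B is `[CH:3]#[C:6]C`, which bears C3 and C6. Read off the drawing, C8 is a methylene end without further substituents, C9 carries the acetyl group through C7, C3 is the terminal carbon of the alkyne, and C6 carries a methyl group. C9-C6 forms and C8-C3 forms, and the product `CC(=O)[C@@H]1C(C)=CCN1C` is a five-membered ring containing nitrogen.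

From these structures the forecaster reasoned that the acetyl group stabilises the ylide by conjugation, and it reasoned that this should take away some reactivity. It thought that the same group draws electron density from C9, so that C8 should be the more nucleophilic terminus. The alkyne was thought to be a poor reaction partner, one that no substituent activates. The forecaster concluded that the pairing of the methylene end with the terminal alkyne carbon should be the leading interaction. The distance between these two atoms was therefore expected to be the shorter one at the saddle point, and the contact between the acetyl-bearing carbon and the methyl-bearing carbon was expected to be the longer one. On the energy, the forecaster argued that a stabilised ylide and an alkyne lacking activation should meet a barrier of middling height, one still expected to be within reach of a thermal reaction. Since two strong bonds form and much energy should be released, the forecaster expected a transition state that comes early, with both new bonds still expected to be long.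

The discussion of the computed saddle point, in which the acetyl carbonyl group is s-cis to the reacting N4-C9 double bond, begins with its geometry. The optimised structure has C9-C6 at 2.58 Å at the transition state. On this contact, the forecast of 2.42 Å for C9-C6 was 0.16 Å too short. The other new bond appears as C8-C3 at 2.23 Å. The forecast of 2.18 Å for C8-C3 was 0.05 Å too short, which counts as a hit. The vibration that carries the system across the saddle point is a single imaginary frequency of 380i cm-1, and of the stretching of the two forming bonds in the imaginary mode, C8-C3 makes up 71%.

Before any energy is quoted the convention has to be fixed: the level is ωB97M-V/def2-TZVP//B3LYP-D3(BJ)/def2-SVP in the gas phase and the energies are given in electronic energy, unless something else is named; a barrier is counted from the separated molecules. A decomposition of the climb is available at the level of the geometry: the 8.1 kcal/mol of electronic energy to distort partner A, the 9.1 kcal/mol of electronic energy to distort partner B and the electronic interaction energy of -14.3 kcal/mol between them add up to the barrier of 2.9 kcal/mol in electronic energy above the separated molecules at B3LYP-D3(BJ)/def2-SVP in the gas phase. The dependence on the method can be followed on one set of structures, with the barrier at the reference level standing at the end of the series: on the geometries optimised at B3LYP-D3(BJ)/def2-SVP, the saddle point's and those of the minima on both sides, the barrier in electronic energy above the separated molecules in the gas phase comes to 2.9 kcal/mol at B3LYP-D3(BJ)/def2-SVP, 5.7 kcal/mol at B3LYP-D3(BJ)/def2-TZVP, 1.7 kcal/mol at PBE0-D3(BJ)/def2-SVP, 4.8 kcal/mol at ωB97X-D/def2-SVP and 6.3 kcal/mol at ωB97M-V/def2-TZVP. As to the height of the climb, the blind forecast of 16.0 kcal/mol for the barrier in electronic energy above the separated molecules at ωB97M-V/def2-TZVP//B3LYP-D3(BJ)/def2-SVP in the gas phase was 9.7 kcal/mol too high. For the reaction as a whole the calculation finds a reaction energy of -74.7 kcal/mol in electronic energy between the separate, relaxed molecules of the two sides at ωB97M-V/def2-TZVP//B3LYP-D3(BJ)/def2-SVP in the gas phase.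

What remains is the electronic state of the changing bonds at the saddle point, and here a second convention applies: the charges are IAO charges and the bond orders are of Wiberg's kind, in the IAO basis, at B3LYP-D3(BJ)/def2-SVP. For the alkyne bond and the bond from the methylene end to nitrogen, the analysis yields C6-C3 with a bond order of 2.57 at the transition state and C8-N4 with a bond order of 1.38. Of the two new bonds, C9-C6 stands at 19% of its change in bond order, while C8-C3 stands at 30% of its change in bond order. Expressed as a single figure, on average the two forming bonds stand at 24% of their change in bond order. Where the saddle point lies along the path is thereby addressed: the blind forecast that the transition state would be early holds: the saddle point is early.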